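Look at the drawing, which gives you the isopropyl case: `CC(C)/[CH:8]=[S+:3]/[O-:7].FC(F)(F)[C:9]#[CH:2]>>CC(C)[C@H:8]1[S:3][O:7][CH:2]=[C:9]1C(F)(F)F`. C8 carries the isopropyl group and a hydrogen, and a double bond joins it to S3, which holds O7. On the other partner, C9 bears the trifluoromethyl group and C2, the other end of the triple bond, bears a hydrogen. Now replace the isopropyl group with a 4-bromophenyl ring and you have the second reactant, `[O-]/[S+]=C/c1ccc(Br)cc1`. Nothing else differs.

Where does the change sit? It sits on C8 itself, an atom that gains a bond. C8-C9 forms, O7-C2 forms, and a ring of five atoms closes.

Which member should have the lower barrier? The forecaster reasoned that an aryl ring on C8 would be conjugated with the carbon-sulfur double bond and would stabilise the reactant. The forecaster thought that the transition state would largely lose that conjugation, leaving a higher distortion cost for the aryl member. The isopropyl group would have no conjugation to lose. The forecaster concluded that the isopropyl member would have the lower barrier, and it guessed a figure for the gap.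

What follows is electronic energy at ωB97M-V/def2-TZVP on geometries from B3LYP-D3(BJ)/def2-SVP in the gas phase wherever nothing else is named, with each barrier counted from the separated molecules. The blind forecast that the isopropyl member would have the lower barrier does not hold: the barrier in electronic energy above the separated molecules at ωB97M-V/def2-TZVP//B3LYP-D3(BJ)/def2-SVP in the gas phase for the isopropyl member, 16.2 kcal/mol, is higher than that for the 4-bromophenyl member, 14.5 kcal/mol. As for the size of the gap, the blind forecast of 2.0 kcal/mol for the gap by which the isopropyl member would lie below the other, both barriers taken in electronic energy above the separated molecules at ωB97M-V/def2-TZVP//B3LYP-D3(BJ)/def2-SVP in the gas phase, came out 3.7 kcal/mol too large. With the swap on C8, the barrier in electronic energy above the separated molecules at ωB97M-V/def2-TZVP//B3LYP-D3(BJ)/def2-SVP in the gas phase of the 4-bromophenyl member lies 1.7 kcal/mol below that of the isopropyl member.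

What do you find at each transition state? Ask about C8-C9, the new bond on the atom that carries the changed group, and then about O7-C2, the other new bond. By bond order is meant the Wiberg bond order in the IAO basis, by charge the IAO charge, at B3LYP-D3(BJ)/def2-SVP. Take each member in turn: O7-C2 and C8-C9 are about equally far along at the transition state of the isopropyl member, and O7-C2 and C8-C9 are about equally far along at the transition state of the 4-bromophenyl member. Along the path, the transition state is early in both members.

How do you compare the bond progress and the charges on the reacting atoms? Set the two members side by side, and the two members are about the same in the share of its change in bond order that C8-C9 has made, the share of its change in bond order that O7-C2 has made, the charge on C8, the charge on O7, the charge on C9 and the charge on C2, all at the transition state.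

Where does each step end? The isopropyl member arrives at `CC(C)[C@H]1SOC=C1C(F)(F)F`, and the 4-bromophenyl member arrives at `FC(F)(F)C1=COS[C@@H]1c1ccc(Br)cc1`. For these two products, the reaction energy in electronic energy between the separate, relaxed molecules of the two sides at ωB97M-V/def2-TZVP//B3LYP-D3(BJ)/def2-SVP in the gas phase for the isopropyl member, -61.2 kcal/mol, is lower than that for the 4-bromophenyl member, -59.5 kcal/mol.

How far does the picture hang on the level? The barrier in electronic energy above the separated molecules at B3LYP-D3(BJ)/def2-SVP in the gas phase for the isopropyl member, 5.0 kcal/mol, and that for the 4-bromophenyl member, 4.4 kcal/mol, are about the same.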